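How high is the barrier when one ring swings past its neighbour about a single bond? You can begin to answer that with a pencil, and you begin at the drawing, before any figure. The energies and geometries were taken from a neural network potential named OrbMol v2. Here is molecule A: `c1ccc(-c2cn[n:3]3c2cc[cH:6][c:5]3-[c:8]2[cH:1]ncc[c:4]2[CH3:2])cc1`. Find C8-C5 first: it is the single bond between the rings that turn. On the C8 side sits a pyridine ring; on the C5 side sits a fused pair of rings, with N3 at the ring junction and a phenyl group out on the far edge. What stands beside that bond? Of the four atoms beside the axis of molecule A, C4 bears a methyl group, C1 bears a hydrogen, N3 belongs to a fused ring and C6 bears a hydrogen. Now take molecule B: `N#Cc1cn2c(NC[C@H]3Cc4cc(F)ccc4O3)n[cH:12][c:10](-[c:13]3[cH:11]ccn[c:14]3[CH3:15])[c:16]2n1`. Here C13-C10 links a pyridine ring, at C13, to a fused pair of rings, at C10. That fused pair carries a nitrile group and, through a nitrogen and a methylene group, a fluorine-bearing dihydrobenzofuran. Whose atoms flank this axis? Of the four atoms beside the axis of molecule B, C11 bears a hydrogen, C14 bears a methyl group, C12 bears a hydrogen and C16 belongs to a fused ring. The last one is molecule C: `Cc1c(Oc2nccc3occc23)c[cH:23][c:19](-[c:20]2[cH:17]ccc3nc[cH:24][n:21]32)[c:18]1C`. C20-C19 links a fused pair of rings, at C20, to a benzene ring, at C19. Further round that benzene ring you find a methyl group and an ether oxygen leading to a fused furan and pyridine pair. Around C20-C19 of molecule C, C18 bears a methyl group, C23 bears a hydrogen, N21 belongs to a fused ring and C17 bears a hydrogen. All three cases now lie in front of you. The step, each time, is a biaryl-type turn through the plane. Which atoms meet at the top? At the saddle point C4 of molecule A faces C6 and C1 faces N3. At the transition state C14 of molecule B faces C12 and C11 faces C16. At the saddle point N21 of molecule C faces C23 and C17 faces C18. And the ring planes? The angle between the two ring planes of molecule A reads 0° at the saddle, against about 65° in the form it leaves and about 65° in the form it reaches. The twist of one ring against the other of molecule B is about 50° in the form it leaves, 0° in the transition state and about 50° in the form it reaches. At the transition state the angle between the two ring planes of molecule C comes to 3°; it is about 70° in the form it leaves and about 70° in the form it reaches. How near do the hydrogens come? At the transition state, where C4 of molecule A meets C6, H2···H6 is down to 1.91 Å. Where C14 of molecule B passes C12, the nearest approach is H15···H12 at 1.95 Å. Where N21 of molecule C passes C23, H24···H23 closes to 1.68 Å in the transition structure. Now turn to the figures. The potential was built to copy ωB97M-V with def2-TZVPD. How do the barriers rank? Hold that question while the values arrive. Gas-phase electronic energy is meant, measured from the first minimum. The calculation returns a barrier of 6.8 kcal/mol for molecule B. A single starting conformer stands behind each barrier. The end of molecule B lies at 0.8 kcal/mol against the start, which counts as level. Next comes a saddle point 13.6 kcal/mol above the start for molecule A. Counted from the start, the final form of molecule A is 2.0 kcal/mol higher. The list ends with a 21.7 kcal/mol barrier for molecule C. The molecules differ in more than the groups next to the axis. You now hold all three values, and here is the order you asked about. Ranked by rising barrier: molecule B, molecule A, molecule C. The end minus the start of molecule C is 0.1 kcal/mol, too little to call one the lower. Each molecule has a single computed saddle point here, and more may exist.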